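`O=[N+]([O-])c1ccc([C@H:7]2[CH2:6][CH:4]=[N:9]2)cc1`

Both paths begin from the same kind of molecule, a four-membered ring of C7, C6, C4 and N9, drawn as `O=[N+]([O-])c1ccc([C@H:7]2[CH2:6][CH:4]=[N:9]2)cc1` and as `O=[N+]([O-])c1ccc([C@@H:7]2[CH2:6][CH:4]=[N:9]2)cc1`. The two drawings carry opposite marks at C7, the ring carbon that holds the nitro-substituted benzene ring; everything else in them is alike. They are mirror images, and either enantiomer can take either path. The ring has one double bond, C4-N9, and C6 is a methylene group between C4 and C7. The bonds that change are the same on both paths: C6-C7 breaks, C6-C4 rises to a double bond, N9-C7 rises to a double bond, and C4-N9 drops to a single bond. The ring is gone, and an open chain of C6, C4, N9 and C7 remains, with the benzene ring on C7.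

Where, then, do the paths part? At the new double bond N9-C7, which can take up two arrangements. One path leads to the E-imine `C=C/N=C/c1ccc([N+](=O)[O-])cc1`, the other to the Z-imine `C=C/N=C\c1ccc([N+](=O)[O-])cc1`. Labelled in full, the E-imine path is `O=[N+]([O-])c1ccc([C@H:7]2[CH2:6][CH:4]=[N:9]2)cc1>>O=[N+]([O-])c1ccc(/[CH:7]=[N:9]/[CH:4]=[CH2:6])cc1` and the Z-imine path is `O=[N+]([O-])c1ccc([C@@H:7]2[CH2:6][CH:4]=[N:9]2)cc1>>O=[N+]([O-])c1ccc(/[CH:7]=[N:9]\[CH:4]=[CH2:6])cc1`. Three questions stay open. How far has the breaking bond come at each transition state? How high does each barrier stand? What does each product come to in energy against its reactant?

Start with the bond that has to break, C6-C7, and with how far it has gone at the saddle point. The bond orders are of Wiberg's kind, in the IAO basis, at B3LYP-D3(BJ)/def2-SVP. Take the E-imine path: in the calculation, C6-C7 stands at 44% of its change in bond order at the E-imine transition state. And on the other path, C6-C7 stands at 48% of its change in bond order at the Z-imine transition state.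

How high do the two transition states stand? Unless something else is named, an energy here is an electronic energy at ωB97M-V/def2-TZVP on geometries from B3LYP-D3(BJ)/def2-SVP in the gas phase, and a barrier is counted from the reactant at its lowest located minimum. Going from the E-imine path to the Z-imine path raises the barrier in electronic energy above the reactant at its lowest located minimum at ωB97M-V/def2-TZVP//B3LYP-D3(BJ)/def2-SVP in the gas phase by 8.1 kcal/mol, from 30.9 kcal/mol to 39.0 kcal/mol. The E-imine path is favoured over the Z-imine path, of the paths computed.

Where do the two transition states part company? One place to look is the bond that breaks, C6-C7. The share of its change in bond order that C6-C7 has made at the E-imine transition state, 44%, and that at the Z-imine transition state, 48%, are about the same. A second place is the position of each saddle point along its path, and here the transition state is central in both paths.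

What of the two products? Each path ends in its open chain, and the reaction energy sets that chain against the ring it came from. In the calculation, the reaction energy in electronic energy between the separate, relaxed molecules of the two sides at ωB97M-V/def2-TZVP//B3LYP-D3(BJ)/def2-SVP in the gas phase on the Z-imine path, -1.7 kcal/mol, is higher than that on the E-imine path, -8.2 kcal/mol.

The barriers can also be read at the level that gave the geometries, for the reader to set beside the figures already given: the barrier in electronic energy above the reactant at its lowest located minimum at B3LYP-D3(BJ)/def2-SVP in the gas phase on the E-imine path, 26.7 kcal/mol, is lower than that on the Z-imine path, 34.1 kcal/mol.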